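`C[BH-:7](C)[O+:6]=[C:1](C1CC1)C1CC1`

I look at the left side first. Boron B7 carries two methyl groups and the hydrogen H7, and it is bonded to oxygen O6. O6 is double-bonded to C1. C1 carries two cyclopropyl groups. Each of those rings holds three carbon atoms. B7 is drawn with a negative formal charge and O6 with a positive one. Now I write out the whole step: `C[BH-:7](C)[O+:6]=[C:1](C1CC1)C1CC1>>C[B:7](C)[O:6][CH:1](C1CC1)C1CC1`. On the right, neither B7 nor O6 bears a formal charge, and the former H7 sits on C1.

The step drawn here, read from left to right, is a hydride shift from boron to carbon in the Lewis adduct of a borane and a carbonyl compound.

I read the bonds next. H7-C1 forms. B7-H7 breaks. C1-O6 drops to a single bond. B7 stays bonded to O6 in the drawing. The methyl groups and the cyclopropyl groups stay on their atoms.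

Now the open questions. One saddle point can carry several numbers, all correct. How high is this barrier? Does the number move when the level of theory changes on fixed geometries? Does it move when the medium changes? Where does the step end in energy?

I fix what I am counting before I take any number. What follows is electronic energy at ωB97M-V/def2-TZVP on geometries from B3LYP-D3(BJ)/def2-SVP in the gas phase wherever nothing else is named, with each barrier counted from the reactant at its lowest located minimum. In the calculation, the step faces a barrier of 14.4 kcal/mol in electronic energy above the reactant at its lowest located minimum at ωB97M-V/def2-TZVP//B3LYP-D3(BJ)/def2-SVP in the gas phase.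

I hold the structures fixed and change the level of theory. The barrier in electronic energy above the reactant at its lowest located minimum in the gas phase, always with the saddle point and the minima on both sides as optimised at B3LYP-D3(BJ)/def2-SVP, comes to 15.6 kcal/mol at B3LYP-D3(BJ)/def2-SVP, 14.0 kcal/mol at M06-2X/def2-TZVP, 14.9 kcal/mol at ωB97X-D/def2-SVP, 14.8 kcal/mol at ωB97X-D/def2-TZVP and 14.4 kcal/mol at ωB97M-V/def2-TZVP.

Now I compare each level with the one that built the geometries. I take the pairs one at a time. Going from B3LYP-D3(BJ)/def2-SVP to M06-2X/def2-TZVP//B3LYP-D3(BJ)/def2-SVP, in electronic energy in the gas phase, lowers the barrier, counted from the reactant at its lowest located minimum, by 1.6 kcal/mol. I move to the next pair. Going from B3LYP-D3(BJ)/def2-SVP to ωB97X-D/def2-SVP//B3LYP-D3(BJ)/def2-SVP, in electronic energy in the gas phase, moves the barrier, counted from the reactant at its lowest located minimum, by 0.7 kcal/mol, which counts as about the same. One pair remains. Going from B3LYP-D3(BJ)/def2-SVP to ωB97X-D/def2-TZVP//B3LYP-D3(BJ)/def2-SVP, in electronic energy in the gas phase, moves the barrier, counted from the reactant at its lowest located minimum, by 0.8 kcal/mol, which counts as about the same.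

The medium comes last. I have two solvents, each with two continuum models. I start with the first solvent. Going from the gas phase to a conductor-like polarizable continuum model of acetonitrile at B3LYP-D3(BJ)/def2-SVP, in electronic energy, raises the barrier, counted from the reactant at its lowest located minimum, by 2.2 kcal/mol. Going from the gas phase to the SMD (solvation model based on density) continuum model of acetonitrile at B3LYP-D3(BJ)/def2-SVP, in electronic energy, raises the barrier, counted from the reactant at its lowest located minimum, by 2.9 kcal/mol. I turn to the second solvent. Going from the gas phase to a conductor-like polarizable continuum model of toluene at B3LYP-D3(BJ)/def2-SVP, in electronic energy, raises the barrier, counted from the reactant at its lowest located minimum, by 1.2 kcal/mol. Going from the gas phase to the SMD (solvation model based on density) continuum model of toluene at B3LYP-D3(BJ)/def2-SVP, in electronic energy, raises the barrier, counted from the reactant at its lowest located minimum, by 1.7 kcal/mol.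

That leaves the end of the step, where the former H7 sits on C1. The computed step has a reaction energy in electronic energy between the minima at the two ends of the path at B3LYP-D3(BJ)/def2-SVP in the gas phase that comes to -32.6 kcal/mol. The computed path shows a reaction energy in electronic energy between the minima at the two ends of the path at ωB97M-V/def2-TZVP//B3LYP-D3(BJ)/def2-SVP in the gas phase that comes to -33.0 kcal/mol.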